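You asked: how high is the barrier of this step, given that one saddle point can be quoted as several numbers?

Begin with the drawing: `c1ccc([C:3]2=[CH:4][CH:9]=[CH:2]C2)cc1.FC[CH:1]=[O:8]>>FC[C@H:1]1[C@H:2]2C[C@:3](c3ccccc3)([CH:4]=[CH:9]2)[O:8]1`. In the five-membered ring, C3 carries the phenyl group, C2 at the other end of the diene carries a hydrogen, and a methylene group links the two. On the aldehyde, the fluoromethyl group sits on the carbonyl carbon C1, and O8 is the carbonyl oxygen. Two bonds form, C2-C1 and C3-O8. C9-C4 rises to a double bond, C2-C9 and C4-C3 drop to single bonds, and C1-O8 drops to a single bond. At the transition state the reacting atoms form a ring of six atoms, and the path is exo.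

The step drawn here, read from left to right, is a hetero-Diels-Alder reaction of a diene with a heterodienophile.

The forecaster reasoned that a carbonyl would be a poor partner compared with an activated alkene. The forecaster thought the fluoromethyl group would make the carbonyl only somewhat more electrophilic. The forecaster reasoned that exchanging the carbon-oxygen pi bond for two new sigma bonds would gain less than in an all-carbon case. It also expected the phenyl group to lose its conjugation with the diene at C3. The forecaster concluded that this loss and the bridged framework would eat into the gain.

Now to the energies: what follows is electronic energy at ωB97M-V/def2-TZVP on geometries from B3LYP-D3(BJ)/def2-SVP in the gas phase, with each barrier counted from the separated molecules, wherever nothing else is named. The saddle point stands at a barrier of 16.0 kcal/mol at ωB97M-V/def2-TZVP//B3LYP-D3(BJ)/def2-SVP in the gas phase, in electronic energy, above the separated molecules.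

The blind forecast of 23.0 kcal/mol for the barrier in electronic energy above the separated molecules at ωB97M-V/def2-TZVP//B3LYP-D3(BJ)/def2-SVP in the gas phase came out 7.0 kcal/mol too high.

Take the kinds of energy in turn. The first step away from the bare energy brings a barrier of 18.5 kcal/mol at ωB97M-V/def2-TZVP//B3LYP-D3(BJ)/def2-SVP in the gas phase, in electronic energy with zero-point energy, above the separated molecules. Next comes a barrier of 17.5 kcal/mol at ωB97M-V/def2-TZVP//B3LYP-D3(BJ)/def2-SVP in the gas phase, in enthalpy, above the separated molecules. The thermal picture is then completed by a barrier of 32.2 kcal/mol at ωB97M-V/def2-TZVP//B3LYP-D3(BJ)/def2-SVP in the gas phase, in free energy (harmonic, 1 atm), above the separated molecules.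

The treatment of low modes after Grimme gives each vibration an entropy between that of a harmonic oscillator and that of a free rotor, closer to the rotor the softer the vibration, while zero-point energy and enthalpy stay harmonic. That treatment brings a barrier of 32.5 kcal/mol at ωB97M-V/def2-TZVP//B3LYP-D3(BJ)/def2-SVP in the gas phase, in free energy (low modes after Grimme, 1 atm), above the separated molecules.

Last comes the standard state, with a barrier of 30.3 kcal/mol at ωB97M-V/def2-TZVP//B3LYP-D3(BJ)/def2-SVP in the gas phase, in free energy (harmonic, 1 M), above the separated molecules. Beside it stands a barrier of 30.7 kcal/mol at ωB97M-V/def2-TZVP//B3LYP-D3(BJ)/def2-SVP in the gas phase, in free energy (low modes after Grimme, 1 M), above the separated molecules.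

So far every count has begun at the separated molecules. The two partners can also start from their complex at the reactant end of the path. That zero gives a barrier of 22.9 kcal/mol at ωB97M-V/def2-TZVP//B3LYP-D3(BJ)/def2-SVP in the gas phase, in electronic energy, above the complex of the two partners. The same complex serves as the zero for a barrier of 26.0 kcal/mol at ωB97M-V/def2-TZVP//B3LYP-D3(BJ)/def2-SVP in the gas phase, in free energy (low modes after Grimme, 1 M), above the complex of the two partners.

Now to where the step leads. The path ends with a -7.3 kcal/mol reaction energy at ωB97M-V/def2-TZVP//B3LYP-D3(BJ)/def2-SVP in the gas phase, in electronic energy, between the minima at the two ends of the path. Its companion is a -1.1 kcal/mol reaction energy at B3LYP-D3(BJ)/def2-SVP in the gas phase, in electronic energy, between the minima at the two ends of the path. The step also has a -14.1 kcal/mol reaction energy at ωB97M-V/def2-TZVP//B3LYP-D3(BJ)/def2-SVP in the gas phase, in electronic energy, between the separate, relaxed molecules of the two sides.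

The blind forecast of -11.0 kcal/mol for the reaction energy in electronic energy between the separate, relaxed molecules of the two sides at ωB97M-V/def2-TZVP//B3LYP-D3(BJ)/def2-SVP in the gas phase came out 3.1 kcal/mol too high.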